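`c1ccc([C:5]#[N+:6][CH2-:1])cc1.COC[C:3]#[CH:9]`

Exam question: state which bonds change when the two reactants join into one ring, where the transition state lies, and how high the barrier stands.

In the first reactant C5 carries a phenyl ring and is joined by a triple bond to N6, which bears a formal positive charge. N6 is joined by a single bond to C1, a methylene end with a formal negative charge. In the second reactant C3 carries a methoxymethyl group and is joined by a triple bond to C9, the terminal carbon, which carries one hydrogen. The reacting atoms are a chain of three, C5, N6 and C1, and a pair, C3 and C9.

The reaction as drawn is `c1ccc([C:5]#[N+:6][CH2-:1])cc1.COC[C:3]#[CH:9]>>COC[C:3]1=[CH:9][C:5](c2ccccc2)=[N:6][CH2:1]1`. As drawn, from left to right, this step is a 1,3-dipolar cycloaddition of a nitrile ylide to an alkyne.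

Two bonds form: C5-C9 joins the carbon with the phenyl ring to the terminal carbon of the alkyne, and C1-C3 joins the methylene end to the carbon with the methoxymethyl group. No bond breaks as drawn. The product holds a five-membered ring. Going round it from the nitrogen, the atoms are N6, C1, C3, C9 and C5. C9-C3 is drawn triple on the left and double on the right, and the link between C5 and N6 is drawn the same way. C1-N6 is drawn single on both sides. The phenyl ring stays on C5, the methoxymethyl group stays on C3, and the hydrogen stays on C9. The formal charges on N6 and C1 are gone in the product as drawn.

Two conventions come in here. By bond order is meant the Wiberg bond order in the IAO basis, by charge the IAO charge. Unless something else is named, an energy here is an electronic energy at B3LYP-D3(BJ)/def2-SVP in the gas phase and a barrier is counted from the complex of the two partners.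

The atoms to look at on the path are C5 and C9, and C1 and C3. For these two pairs, 3% into the stretch of the path in which the bonds change, the electronic energy at B3LYP-D3(BJ)/def2-SVP in the gas phase stands at 6.4 kcal/mol above the complex of the two partners; C5-C9 is 2.67 Å long (bond order 0.07), C1-C3 is 2.94 Å long (0.06).

Where does the transition state lie? The transition state comes at 29% of the stretch of the path in which the bonds change. How far have the forming bonds come there by bond order? The two forming bonds have made 18% of their change in bond order at the transition state, on average: by that measure (under 40% early, over 60% late) it is early; where it lies on the way, in per cent of the stretch, is another measure. How high is the barrier? The calculation gives a barrier of 8.7 kcal/mol at B3LYP-D3(BJ)/def2-SVP in the gas phase, in electronic energy, above the complex of the two partners. A second computed value stands beside it: a barrier of 10.7 kcal/mol at ωB97M-V/def2-TZVP//B3LYP-D3(BJ)/def2-SVP in the gas phase, in electronic energy, above the complex of the two partners.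

Back at C5, C9, C1 and C3 on the path, 29% into the stretch of the path in which the bonds change, the electronic energy at B3LYP-D3(BJ)/def2-SVP in the gas phase stands at 8.7 kcal/mol above the complex of the two partners; C5-C9 is 2.42 Å long (bond order 0.21), C1-C3 is 2.57 Å long (0.18). At 29% of that stretch the path is not yet at its end: the energy there lies 98.9 kcal/mol above the minimum at the product end of the path. The step as a whole has a -90.2 kcal/mol reaction energy at B3LYP-D3(BJ)/def2-SVP in the gas phase, in electronic energy, between the minima at the two ends of the path.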